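Student: How close can somebody get to the barrier and the transition state of this ring closure from the drawing alone?

Let us begin with what the forecaster could see. It had the drawn structures, the list of bonds that change, the level, the medium and the questions asked. It had no energy, no length and no bond order from the calculation.

The reaction is `C[C:1](/[CH:2]=[CH:6]\O)=[CH:9]\N>>C[C:1]1=[CH:2][C@@H:6](O)[C@H:9]1N`. The open chain `C[C:1](/[CH:2]=[CH:6]\O)=[CH:9]\N` carries a methyl group on C1, a hydroxyl group on C6 and an amino group on C9. The chain runs from C9 through C1 and C2 to C6. C6-C9 forms, so a ring of four carbon atoms closes. C1-C9 drops to a single bond, C1-C2 rises to a double bond, and C6-C2 drops to a single bond. The result is `C[C:1]1=[CH:2][C@@H:6](O)[C@H:9]1N`, in which C6 and C9 are ring neighbours and each still holds its heteroatom group.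

Now the forecast. The forecaster reasoned that closing a conjugated open chain to a small ring would cost energy and give up conjugation. It reasoned that the closure should therefore run against the energy gradient, and that its barrier should be tall. The forecaster thought that the hydroxyl and amino groups would feed their lone pairs into the open chain and steady it. It expected that support to vanish once C6 and C9 became saturated ring members. The forecaster argued that two such groups on the very carbons that must join would also repel each other electronically on approach. The methyl group was thought to matter hardly at all. From the expected cost of the reaction the forecaster inferred that the transition state should look like the product. It expected the ends to be already twisted and the new bond to be short for a closure of this type.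

Next, the calculation, starting with geometry. It gives C6-C9 measuring 2.16 Å at the transition state, and beyond that C6-C9 measuring 1.59 Å at the product end of the path. For the electronic side a convention is needed: the charges are IAO charges and the bond orders are of Wiberg's kind, in the IAO basis, at B3LYP-D3(BJ)/def2-SVP. The calculation gives a C6-C9 bond order of 0.49 at the transition state, and C6-C9 has covered 50% of the way to its product bond order. Around the ring it finds a C1-C9 bond order of 1.24, a C1-C2 bond order of 1.56 and a C6-C2 bond order of 1.29. On the course of the change, the path has a single stage.

The question of height comes now, and it too needs its convention: what follows is electronic energy at ωB97M-V/def2-TZVP on geometries from B3LYP-D3(BJ)/def2-SVP in the gas phase wherever nothing else is named, with each barrier counted from the minimum at the reactant end of the path. The calculation gives a barrier of 45.7 kcal/mol in electronic energy above the minimum at the reactant end of the path at ωB97M-V/def2-TZVP//B3LYP-D3(BJ)/def2-SVP in the gas phase. For the two ends it gives a reaction energy of 10.2 kcal/mol in electronic energy between the minima at the two ends of the path at ωB97M-V/def2-TZVP//B3LYP-D3(BJ)/def2-SVP in the gas phase.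

That leaves the three guesses, one at a time. On the height: the blind forecast of 40.0 kcal/mol for the barrier in electronic energy above the minimum at the reactant end of the path at ωB97M-V/def2-TZVP//B3LYP-D3(BJ)/def2-SVP in the gas phase came out 5.7 kcal/mol too low. On the place of the saddle point along the path: the blind forecast that the transition state would be late does not hold: this is a central transition state. On the length of the new bond: the blind forecast of 2.15 Å for C6-C9 at the transition state came out 0.01 Å too short, which counts as a hit.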